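`COC[C:5]#[N+:4][S-:2].CC(C)(C)[C:6]#[CH:8]>>COC[c:5]1[n:4][s:2][cH:8][c:6]1C(C)(C)C`

`C[C:5]#[N+:4][S-:2].CC(C)(C)[C:6]#[CH:8]>>CC(C)(C)[c:6]1[c:5](C)[n:4][s:2][cH:8]1`

Read from left to right, both reactions drawn here are of one class: each is a 1,3-dipolar cycloaddition of a nitrile sulfide to an alkyne.

The single change: the group on C5 is methoxymethyl in the methoxymethyl member and methyl in the methyl member. Everything else in the drawings is shared. In each member one partner is a nitrile sulfide, a chain of three atoms C5, N4 and S2, with a triple bond C5-N4, a formal plus charge on N4 and a formal minus charge on S2. The other partner, identical in both, is tert-butylacetylene: a terminal alkyne with the triple bond C6-C8, the tert-butyl group on C6 and a hydrogen on C8. Two bonds form, C5-C6 and S2-C8, and no bond breaks. The new bonds close a five-membered ring of C5, N4, S2, C8 and C6, which carries no formal charges. C5-N4 and C6-C8, drawn triple in the reactants, stand in that ring as ring bonds. The changed group stands directly on C5, a reacting atom that gains a bond. In the methoxymethyl member a methylene carbon is the atom bonded to C5, and the oxygen and the terminal methyl lie beyond it. The products are isothiazoles, each with the tert-butyl group on C6, a hydrogen on C8 and the member's own group on C5.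

The geometries come from B3LYP-D3(BJ)/def2-SVP for both kinds of energy, the harmonic frequencies from the same level; no lower barrier is named where the two lie within 1.0 kcal/mol; the barriers are given at B3LYP-D3(BJ)/def2-SVP, in the gas phase, all of them; for either member a barrier is the height above the separated molecules; for the free energies every molecule counts as an ideal gas at 1 atm and 298.15 K; from two separated molecules a barrier in free energy also counts the free motion that is lost when the two move as one at the saddle point, which the electronic energy leaves out.

The barriers in electronic energy are 8.9 kcal/mol for the methoxymethyl member and 12.2 kcal/mol for the methyl member; the methoxymethyl member's is the lower by 3.3 kcal/mol.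

In free energy the calculation gives 22.0 kcal/mol for the methoxymethyl member and 24.0 kcal/mol for the methyl member: the two lie 2.0 kcal/mol apart, and the methoxymethyl member has the lower barrier.

Between electronic energy and free energy the two barriers move by +13.1 kcal/mol (the methoxymethyl member) and +11.8 kcal/mol (the methyl member): the gap (the methyl member's barrier less the methoxymethyl member's) goes from +3.3 kcal/mol to +2.0 kcal/mol and so moves by 1.3 kcal/mol.

Taking the counted pairs of the class together, 343 pairs of 273 reactions, the sizes of the moves have these medians: 11.8 kcal/mol for a barrier, 0.4 kcal/mol for a gap; for eight of ten gaps the move is 1.0 kcal/mol or less; counted over the 116 pairs whose gap is called in electronic energy: the same order in free energy in 84, the other order in none, too close to call in 32; the count takes in this pair too.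

As for a further pair of this class, the gap in electronic energy carries over to free energy as it is, within 1.0 kcal/mol in eight cases of ten; a barrier by itself moves by 11.8 kcal/mol in the median, at least twice as far as a gap (0.4 kcal/mol); what is counted is what the change of the kind of energy does to a pair's gap, not the error of the harmonic treatment.

Worked on this pair: a move of 1.3 kcal/mol, beyond the allowance of 1.0 kcal/mol; the pair's order holds: the methoxymethyl member has the lower barrier in electronic energy and in free energy.

How often such an estimate holds was counted on some computed cases of the class; for further cases it may hold less often.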